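`COC[N:3]=[N+:2]=[N-:8].CS(=O)(=O)/[CH:4]=[CH:9]/C>>COC[N:3]1[N:2]=[N:8][C@@H:9](C)[C@@H:4]1S(C)(=O)=O`

`CC[N:3]=[N+:2]=[N-:8].CS(=O)(=O)/[CH:4]=[CH:9]/C>>CC[N:3]1[N:2]=[N:8][C@H:9](C)[C@H:4]1S(C)(=O)=O`

The pair shown is made of two reactions of a single class: each time, from left to right as drawn, a 1,3-dipolar cycloaddition of an azide to an alkene. The single change between the two is the group on N3: a methoxymethyl group in the methoxymethyl member, an ethyl group in the ethyl member. In the methoxymethyl member a methylene carbon joins N3 to an ether oxygen that carries a methyl group; in the ethyl member the methylene carbon on N3 carries a methyl group directly. On the left-hand side of each reaction stand two molecules. One is the azide, a chain of three nitrogens, N3, N2 and N8. The other is the alkene, the same in both members: C4 and C9 are doubly bonded, C4 carries the methylsulfonyl group and C9 a methyl group. On the right-hand side stands one molecule with a ring of five atoms: N3, N2, N8, C9 and C4. The right-hand side has two bonds that the left-hand side lacks, N3-C4 and N8-C9. No bond is gone outright, though C4-C9 drops to a single bond and so does N3-N2, and the formal charges on N2 and N8 are gone. On both sides the changed group stands directly on N3, an atom whose bonds change.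

Lower means more negative or less positive, and a lower member is named only where the two differ by more than 1.0 kcal/mol; one definition serves both members: right-hand side less left-hand side, taken between the separate, relaxed molecules of the two sides; the four numbers rest on the structures optimised at B3LYP-D3(BJ)/def2-SVP; the reaction energies compared are electronic ones, for the gas phase. The methoxymethyl member has a reaction energy of -25.9 kcal/mol at B3LYP/def2-SVP, the ethyl member one of -24.0 kcal/mol: a difference of 1.9 kcal/mol, and the methoxymethyl member lies lower. The methoxymethyl member's reaction energy at B3LYP-D3(BJ)/def2-SVP amounts to -36.2 kcal/mol, the ethyl member's to -33.3 kcal/mol, so that the methoxymethyl member lies 2.9 kcal/mol lower. Subtracting the methoxymethyl member's reaction energy from the ethyl member's gives the energy of a formal exchange: the ethyl member's reaction forwards, the methoxymethyl member's backwards. From B3LYP/def2-SVP to B3LYP-D3(BJ)/def2-SVP, -10.3 kcal/mol is the shift of the methoxymethyl member's reaction energy and -9.3 kcal/mol that of the ethyl member's; the difference was +1.9 kcal/mol and becomes +2.9 kcal/mol: a change of 1.0 kcal/mol. For this class the count runs over 837 pairs, which draw on 758 reactions: 0.6 kcal/mol is the median size of a difference's change, 7.1 kcal/mol that of a reaction energy's shift; in eight pairs out of ten the change is 1.2 kcal/mol or less; 578 pairs can be ranked at B3LYP/def2-SVP, and at B3LYP-D3(BJ)/def2-SVP the ranking is unchanged in 501, reversed in none and lost, as too close, in 77; this pair is one of the pairs counted for the class. If a further pair from the class is to be judged, no correction is applied: the difference at B3LYP/def2-SVP is taken over at B3LYP-D3(BJ)/def2-SVP, and eight times out of ten that misses by 1.2 kcal/mol or less; the lower member stays the lower in 501 of 578 pairs that can be ranked; single reaction energies are shifted at least twice as much, 7.1 kcal/mol against 0.6 kcal/mol in the median; what is measured is the change of level, not the error of either level. The rule, applied to this pair, misses by 1.0 kcal/mol, within the 1.2 kcal/mol allowed; and the methoxymethyl member keeps the lower reaction energy from B3LYP/def2-SVP to B3LYP-D3(BJ)/def2-SVP.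

How often such an estimate holds was counted on some computed cases of the class; for further cases it may hold less often.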